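Student: Can you take me through two reactions side by side, starting from the structures and ending with the numbers the calculation gives for each?

Tutor: Gladly, and we begin with the starting structures as drawn: `C[N:7](O)[CH3:12]` and `N[CH:8]=[CH2:1]` for the first reaction, `C=[C:4]([N:11]=[C:3](O)O)[C:10](C)=O` for the second reaction.

Read the first pair atom by atom. One molecule has a nitrogen, N7, bearing three groups: a hydroxyl group, an unlabelled methyl group and the labelled methyl carbon C12. Its partner is a two-carbon molecule with a double bond between C8 and C1. C8 carries an amino group and one hydrogen, and C1 is a methylene end. Neither molecule holds a ring as drawn, and neither carries a formal charge.

The second starting structure is one open molecule, also free of rings and formal charges. Its central carbon, C4, has a double bond to a methylene end and single bonds to N11 and C10. N11 has a double bond to C3, and C3 carries two hydroxyl groups. C10 is the carbonyl carbon of an acetyl group, and that whole acetyl group hangs on C4.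

Now the ends. The first reaction ends in `C[N:7](O)[CH:8](N)[CH2:1][CH3:12]`, a single molecule that holds every atom of both starting molecules. Follow the labels into it. The bond C12-C1 forms, and the bond N7-C8 forms. The bond C12-N7 breaks, and C8-C1 drops to a single bond. That makes two bonds formed and one broken. The methyl carbon C12 has moved from N7 to C1, and C1 is now the inner carbon of an ethyl group. C8 bears two nitrogens, the amino group and N7, along with C1 and its hydrogen. N7 keeps its hydroxyl group and its unlabelled methyl group, and the amino group stays on C8 from start to end. What stands at the end that was absent at the start is that ethyl group and a carbon joined to two nitrogens. At the transition state the reacting atoms N7, C8, C1 and C12 form a ring of four atoms.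

The second reaction ends in `C=[C:4]=[N:11][C:3](O)(O)[C:10](C)=O`, again a single molecule. The bond C3-C10 forms and the bond C10-C4 breaks: the acetyl group has moved from C4 to C3, and its methyl group and carbonyl oxygen travel with C10. C4-N11 rises to a double bond, and C3-N11 drops to a single bond. C3 now has four single bonds, to its two hydroxyl groups, to N11 and to C10. C4 now holds two double bonds, one to the methylene end and one to N11, an arrangement absent from the starting structure. At the transition state the reacting atoms C3, C10, C4 and N11 form a ring of four atoms.

Lay the two side by side. In both, the reacting atoms form a ring of four atoms at the transition state. In both, a carbon group shifts its point of attachment: a methyl group goes from a nitrogen to a carbon in the first reaction, and an acetyl group goes from one carbon to another in the second reaction. Both make a new carbon-carbon bond, and both end as a single molecule. The bond that breaks joins a carbon and a nitrogen in the first reaction and two carbons in the second reaction. Count the double bonds as well: the first reaction has one at the start and none at the end, the second reaction three at the start and three at the end. In much else the two differ, the groups around the rings among them.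

Counting what goes in and which atoms take part, the first reaction starts from two molecules, the second reaction from one; in neither is a hydrogen among the atoms whose bonds form or break.

The first reaction's barriers are counted from the separated molecules, the second's from the minimum at the reactant end of the path; all stand at ωB97M-V/def2-TZVP on geometries from B3LYP-D3(BJ)/def2-SVP in the gas phase.

Zero-point and thermal terms come from a frequency calculation at B3LYP-D3(BJ)/def2-SVP, at 298.15 K.

For the first reaction, in kcal/mol: 80.6 in electronic energy, 79.9 with zero-point energy, 79.3 as an enthalpy, 92.2 as a free energy (harmonic, 1 atm), 90.4 as a free energy (low modes after Grimme, 1 M).

For the second reaction, in kcal/mol: 95.0 in electronic energy, 91.9 with zero-point energy, 91.8 as an enthalpy, 92.6 as a free energy (harmonic, 1 atm), 92.3 as a free energy (low modes after Grimme, 1 M).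

From 1 atm to 1 M: the first reaction's free-energy barrier, in which two molecules become one saddle point, falls by 1.9 kcal/mol at 298.15 K (RT ln 24.46); the second reaction's, in which one species goes in, stays as it is.

The low modes' treatment after Grimme moves the first reaction's barrier by about 0.0 and the second's by about -0.3 kcal/mol in the last step, apart from the standard state.

Put the two molecules of one drawing beside the single chain of the other, and adding zero-point energy moves the second reaction's barrier by -3.1 and the first reaction's by -0.7 kcal/mol: the second reaction's step is the lower by 2.4 kcal/mol.

Across the two rings of four reacting atoms, in electronic energy the second reaction's barrier is the higher by 14.4 kcal/mol, in free energy (low modes after Grimme, 1 M) by 1.9 kcal/mol: the gap has shrunk by 12.5 kcal/mol.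

The first reaction joins two molecules into one, and the second reaction moves an acetyl group from one carbon to another within one molecule.

Zero-point energy gives +2.4, the step to enthalpy -0.5, the step to free energy +12.1 and the last step -1.5 kcal/mol to the first reaction's barrier less the second's: in sum +12.5 kcal/mol, from -14.4 kcal/mol in electronic energy to -1.9 kcal/mol in free energy (low modes after Grimme, 1 M); a plus raises the first reaction's barrier against the second's.

Of the four steps the step to free energy moves the gap most; what the step to free energy gives, the last step takes back in part.

Look at how many molecules go in on each side, two and one: going from enthalpy to free energy (harmonic, 1 atm) moves the first reaction's barrier by +12.9 and the second reaction's by +0.8 kcal/mol: the first reaction's step is the higher by 12.1 kcal/mol.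

The two molecules that meet at N7 and C8 are one structure at the saddle point.

Of the first reaction's step of +12.9 kcal/mol from enthalpy to free energy (harmonic, 1 atm), translation gives +10.6, rotation +5.5, the vibrations -3.2 kcal/mol.

One molecule goes in on the other side: the chain with its acetyl group is still one structure at its saddle point.

Of the second reaction's step of +0.8 kcal/mol from enthalpy to free energy (harmonic, 1 atm), translation gives 0.0, rotation +0.1, the vibrations +0.7 kcal/mol.

Side by side, translation and rotation, the motion of whole molecules, move the first reaction's barrier by +16.1 and the second reaction's by +0.1 kcal/mol: in the first reaction the vibrations give back a part of what the lost motion costs.

For the two reactions drawn here, the step from enthalpy to free energy is the higher for the reaction from two molecules, as in 100 of 100 pairs of this kind.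

Where two molecules must meet, the saddle point has less freedom of motion than the separate molecules; the entropy lost, times the temperature, adds to the free-energy barrier.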